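The bonds at stake, on the drawing `[C:1]([C@@H]1Sc2c(N=C(C1)c1c(C)cc(F)cc1)ccc(C)c2)([O-:3])=O.[CH3:9][Cl:4]>>Cc1cc2c(N=C(c3ccc(cc3C)F)C[C@H]([C:1](=O)[O:3][CH3:9])S2)cc1.[Cl-:4]`: O3-C9 forms, C9-Cl4 breaks. As drawn, the step is a halide displacement at carbon by a carboxylate. In the substrate O3 is bonded to the carboxylate carbon C1 and carries the negative charge as drawn; in the chloromethane C9 carries three hydrogens and Cl4. The rest of the substrate, a ring of seven atoms with sulfur and nitrogen in it, fused to a benzene ring and carrying an aryl group, is drawn alike on both sides.

When I am handed a barrier for a step like this, I ask what the number really is. What kind of energy is it? Counted from what? How far apart do the answers lie for one and the same saddle point?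

To get a number on the table: barriers start from the separate molecules, in gas-phase electronic energy, save where noted. A neural network potential named OrbMol v2 produced both geometries and energies. The bare figure for the step is a barrier of 6.0 kcal/mol above the separate molecules, in electronic energy. The barrier rests on a single initial conformer.

Next comes the kind of energy I plan a reaction with. The treatment of low modes after Grimme gives each vibration an entropy between that of a harmonic oscillator and that of a free rotor, closer to the rotor the softer the vibration, while zero-point energy and enthalpy stay harmonic. On that treatment the step shows a barrier of 17.7 kcal/mol above the separated molecules, in free energy (1 atm, 298 K, low modes after Grimme). Put as a shift, the barrier measured from the isolated molecules goes up by 11.7 kcal/mol when free energy is used instead of electronic energy.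

Now the zero of the count. The two partners can be taken apart from each other, or as the pair they form when they lie together. Back in electronic energy, the saddle point then stands at a barrier of 16.9 kcal/mol above the two partners' complex, in electronic energy. From the complex of both partners the electronic barrier is 10.9 kcal/mol higher than from the separated molecules. In free energy, the pair gives a barrier of 18.8 kcal/mol above the two partners' complex, in free energy. The potential approximates ωB97M-V in def2-TZVPD.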